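The forecaster's first thought, as I retell it: the amide carbonyl would add across the enamine double bond inside one molecule. I look at the structures myself. The reactant is `N/C=C\CC(N)=O`, with labels `N[C:1](C/[CH:5]=[CH:3]\N)=[O:4]`. The product is `N[C@@:1]12C[C@@H:5]1[C@H:3](N)[O:4]2`. Two bonds are new. C1-C5 forms. C3-O4 forms. C3-C5 drops to a single bond. C1-O4 drops to a single bond. The four reacting atoms make a ring of four. A methylene carbon links C1 and C5, so a ring of three closes beside it. The two rings share an edge. That much I can read from the drawing.

Now the forecaster's reasoning. The forecaster reasoned that the amino group on C3 would push electron density onto C5. It thought that C5 should then be the nucleophilic end and that C1 should be its electrophilic partner. The forecaster pictured C5 reaching for C1 as the opening move. It expected O4 to swing onto C3 only afterwards. The forecaster concluded that the carbon-carbon contact should be short at the saddle point and that the carbon-oxygen contact should still be long there.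

On the height of the climb, the forecaster argued that a thermal closure of a four-membered ring should be costly. It thought that the tether would force a bent approach. It held that the two nitrogens would lend polar character and that this should ease the cost. On position, the forecaster reasoned that the product of two small fused rings should lie high above the reactant. It inferred that the transition state should therefore be late.

I commit to the geometry next. The calculation places C1-C5 at 2.08 Å at the transition state and C3-O4 at 1.64 Å. For reference, the calculation gives C1-C5 at 1.53 Å at the product end of the path and C3-O4 at 1.48 Å.

How far has each bond changed? A convention comes in here: bond orders are Wiberg bond orders in the IAO basis and charges are IAO charges, at B3LYP-D3(BJ)/def2-SVP. By the calculation, C1-C5 stands at 40% of its change in bond order at the transition state. Likewise, C3-O4 stands at 74% of its change in bond order. The forecaster's guess that C1-C5 would lead does not hold: C3-O4 is further along. The calculation adds that on average the two forming bonds stand at 57% of their change in bond order. On the shape of the path, along the path the bonds change in one stage.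

The charges are my next stop. The calculation gives a charge of -0.26 e on C5 at the reactant end of the path and a charge of -0.45 e on C5 at the transition state. Its neighbour carries a charge of -0.01 e on C3 at the reactant end of the path and a charge of 0.18 e on C3 at the transition state.

Now I need energies. One convention: energies are given in electronic energy at M06-2X/def2-TZVP//B3LYP-D3(BJ)/def2-SVP in the gas phase, unless something else is named, and a barrier is counted from the minimum at the reactant end of the path. The calculation gives a barrier of 72.0 kcal/mol in electronic energy above the minimum at the reactant end of the path at M06-2X/def2-TZVP//B3LYP-D3(BJ)/def2-SVP in the gas phase. Across the whole step it gives a reaction energy of 47.2 kcal/mol in electronic energy between the minima at the two ends of the path at M06-2X/def2-TZVP//B3LYP-D3(BJ)/def2-SVP in the gas phase. I check the other levels, and on this one geometry the barrier in electronic energy above the minimum at the reactant end of the path in the gas phase comes to 72.8 kcal/mol at B3LYP-D3(BJ)/def2-SVP, 70.9 kcal/mol at ωB97M-V/def2-TZVP and 72.0 kcal/mol at M06-2X/def2-TZVP.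

The verdicts, item by item. On the carbon-carbon distance: the blind forecast of 2.02 Å for C1-C5 at the transition state came out 0.06 Å too short, which counts as a hit. On the carbon-oxygen distance: the forecast of 2.30 Å for C3-O4 came out 0.66 Å too long. On the climb: the blind forecast of 46.0 kcal/mol for the barrier in electronic energy above the minimum at the reactant end of the path at M06-2X/def2-TZVP//B3LYP-D3(BJ)/def2-SVP in the gas phase came out 26.0 kcal/mol too low. On the place of the saddle point: the blind forecast that the transition state would be late does not hold: this is a central transition state.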